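`N#Cc1cccc(-c2cccc(-[c:4]3[n:9][s:3][c:6](=O)[o:5]3)c2)c1`

Bonds to break: C4-O5 and S3-C6; no new connection between two atoms has to be made, going by `N#Cc1cccc(-c2cccc(-[c:4]3[n:9][s:3][c:6](=O)[o:5]3)c2)c1>>N#Cc1cccc(-c2cccc([C:4]#[N+:9][S-:3])c2)c1.O=[C:6]=[O:5]`. As drawn, from left to right, this step is a loss of carbon dioxide from a 1,3,4-oxathiazol-2-one to a nitrile sulfide.

The reactant, `N#Cc1cccc(-c2cccc(-[c:4]3[n:9][s:3][c:6](=O)[o:5]3)c2)c1`, is a five-membered heterocycle on a biaryl frame. Its ring runs C4, N9, S3, C6, O5 and back to C4. C4 is the ring carbon that bears the aryl substituent: a phenyl ring with a second phenyl ring at its meta position, and that outer ring carries a cyano group meta to the link between the two rings. C4 is drawn double to N9 and single to O5. C6 is the carbonyl carbon of the ring: it bears an exocyclic oxygen by a double bond and has S3 and O5 as its ring neighbours. S3 sits between N9 and C6.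

Breaking C4-O5 and S3-C6 opens the ring at two places and gives two molecules. One is `N#Cc1cccc(-c2cccc([C:4]#[N+:9][S-:3])c2)c1`, with the chain C4, N9, S3 on the aryl carbon. C4-N9 is drawn as a triple bond there, N9 carries a formal positive charge, and S3, now bonded to N9 alone, carries a formal negative charge. The other is `O=[C:6]=[O:5]`, made of C6, O5 and the former carbonyl oxygen. C6-O5 rises to a double bond.

By reaction energy is meant the difference between the separate, relaxed molecules of the two sides; electronic energies in the gas phase are used throughout; only the level of the energy changes: the geometries are those of B3LYP-D3(BJ)/def2-SVP. This step's reaction energy is 15.0 kcal/mol at B3LYP-D3(BJ)/def2-SVP and 11.9 kcal/mol at B3LYP-D3(BJ)/def2-TZVP: the reaction energy shifts by -3.1 kcal/mol. For this class (261 counted steps), the median shift is -2.9 kcal/mol, with eight of ten between -3.2 kcal/mol and -2.2 kcal/mol; among those counted, this step lies inside that span. For a further step of this class, take 2.9 kcal/mol off its reaction energy at B3LYP-D3(BJ)/def2-SVP to estimate the one at B3LYP-D3(BJ)/def2-TZVP, give or take 0.7 kcal/mol, as far as that span reaches from the median; the margin tells how well the one level can stand in for the other in this class, not how accurate either is. Applied to this step, the rule turns 15.0 kcal/mol into 12.1 kcal/mol (less 2.9 kcal/mol); at B3LYP-D3(BJ)/def2-TZVP the calculation gives 11.9 kcal/mol; 0.2 kcal/mol apart, inside the margin. B3LYP-D3(BJ)/def2-TZVP puts this step's reaction energy too low: on the same geometries ωB97M-V/def2-TZVP gives +22.3 kcal/mol.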